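Notes to self: one saddle point, several honest numbers called "the barrier".

Reading the drawing first: `c1ccc([C:7]#[N+:5][CH2-:4])cc1.c1cc(C[C:9]#[CH:2])co1>>c1ccc([C:7]2=[N:5][CH2:4][C:9](Cc3ccoc3)=[CH:2]2)cc1`. A phenyl ring sits on C7. N5 stands next to it and carries the formal positive charge, and C4 is a methylene end with the formal negative charge. On the alkyne, C2 is the terminal carbon and still has its hydrogen, while C9 carries a methylene link to a furan ring. The step drawn here, read from left to right, is a 1,3-dipolar cycloaddition of a nitrile ylide to an alkyne. Two bonds form: C7-C2 and C4-C9. The product holds a five-membered ring, with the furan ring hanging from it on its methylene link.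

What do I need to pin down? How high is the barrier in the plainest convention? Where does it stand in each kind of energy? What happens to it when the geometries stay put and the level is swapped? And where does it go in a continuum medium?

Unless something else is named, barriers are counted from the separated molecules and given in electronic energy, in the gas phase, at ωB97M-V/def2-TZVP//B3LYP-D3(BJ)/def2-SVP. On that footing the calculation has a 9.1 kcal/mol barrier at ωB97M-V/def2-TZVP//B3LYP-D3(BJ)/def2-SVP in the gas phase, in electronic energy, above the separated molecules.

Now the kinds of energy, one at a time. With the zero-point term added, the saddle point stands at a 9.7 kcal/mol barrier at ωB97M-V/def2-TZVP//B3LYP-D3(BJ)/def2-SVP in the gas phase, in electronic energy with zero-point energy, above the separated molecules. The enthalpy of activation is the difference in heat content between the saddle point and the starting molecules, thermal motion included. For this step, enthalpy comes out as a 9.6 kcal/mol barrier at ωB97M-V/def2-TZVP//B3LYP-D3(BJ)/def2-SVP in the gas phase, in enthalpy, above the separated molecules. Free energy is next, at a 21.0 kcal/mol barrier at ωB97M-V/def2-TZVP//B3LYP-D3(BJ)/def2-SVP in the gas phase, in free energy (harmonic, 1 atm), above the separated molecules. The treatment of the low modes brings a 22.8 kcal/mol barrier at ωB97M-V/def2-TZVP//B3LYP-D3(BJ)/def2-SVP in the gas phase, in free energy (low modes after Grimme, 1 atm), above the separated molecules. The standard state is the remaining switch, with a 19.1 kcal/mol barrier at ωB97M-V/def2-TZVP//B3LYP-D3(BJ)/def2-SVP in the gas phase, in free energy (harmonic, 1 M), above the separated molecules for the harmonic case. The low-mode case then stands at a 20.9 kcal/mol barrier at ωB97M-V/def2-TZVP//B3LYP-D3(BJ)/def2-SVP in the gas phase, in free energy (low modes after Grimme, 1 M), above the separated molecules.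

Next, the level of theory. Side by side, one set of structures, the saddle point and the minima on both sides as optimised at B3LYP-D3(BJ)/def2-SVP, gives a barrier in electronic energy above the separated molecules in the gas phase of 6.3 kcal/mol at B3LYP-D3(BJ)/def2-SVP, 10.6 kcal/mol at B3LYP/6-31G(d), 4.9 kcal/mol at B3LYP-D3(BJ)/6-31G(d), 5.5 kcal/mol at PBE0-D3(BJ)/def2-SVP and 9.1 kcal/mol at ωB97M-V/def2-TZVP. Now each against the level of the geometries. One comparison: going from B3LYP-D3(BJ)/def2-SVP to B3LYP/6-31G(d)//B3LYP-D3(BJ)/def2-SVP, in electronic energy in the gas phase, raises the barrier, counted from the separated molecules, by 4.3 kcal/mol. A second: going from B3LYP-D3(BJ)/def2-SVP to B3LYP-D3(BJ)/6-31G(d)//B3LYP-D3(BJ)/def2-SVP, in electronic energy in the gas phase, lowers the barrier, counted from the separated molecules, by 1.4 kcal/mol. A third: going from B3LYP-D3(BJ)/def2-SVP to PBE0-D3(BJ)/def2-SVP//B3LYP-D3(BJ)/def2-SVP, in electronic energy in the gas phase, moves the barrier, counted from the separated molecules, by 0.8 kcal/mol: the two values count as about the same.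

Last come the continuum media. The barrier, counted from the separated molecules, rises by 1.4 kcal/mol on the way from the gas phase into a conductor-like polarizable continuum model of acetonitrile, at B3LYP-D3(BJ)/def2-SVP, in electronic energy. With the other model of that medium, the barrier, counted from the separated molecules, rises by 1.4 kcal/mol on the way from the gas phase into the SMD (solvation model based on density) continuum model of acetonitrile, at B3LYP-D3(BJ)/def2-SVP, in electronic energy. The barrier, counted from the separated molecules, moves by 0.8 kcal/mol on the way from the gas phase into a conductor-like polarizable continuum model of toluene, at B3LYP-D3(BJ)/def2-SVP, in electronic energy: the two values count as about the same. In the second model of this one, the barrier, counted from the separated molecules, rises by 1.2 kcal/mol on the way from the gas phase into the SMD (solvation model based on density) continuum model of toluene, at B3LYP-D3(BJ)/def2-SVP, in electronic energy.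

And where does the step lead? The path ends with a -90.6 kcal/mol reaction energy at B3LYP-D3(BJ)/def2-SVP in the gas phase, in electronic energy, between the minima at the two ends of the path. The calculation also has a -94.4 kcal/mol reaction energy at ωB97M-V/def2-TZVP//B3LYP-D3(BJ)/def2-SVP in the gas phase, in electronic energy, between the minima at the two ends of the path.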